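What does the step `C[C:3]#[N+:5][N-:2]c1ccccc1.CS[C:6]#[C:8]C>>CS[c:6]1[c:3](C)[n:5][n:2](-c2ccccc2)[c:8]1C` do to its labelled atoms, and how high is its barrier?

On the left, C3 carries a methyl group and is triply bonded to N5. N5 bears the formal positive charge and is joined to N2. N2 bears the formal negative charge and carries a phenyl group. These three atoms form a chain with a carbon at one end and a nitrogen at the other. In the second partner, C6 and C8 are the two carbons of a triple bond. C6 carries the sulfur of a methylthio group, and C8 carries a methyl group. Neither of these two carbons bears a hydrogen, and neither does any atom of the chain.

On the right, all five of these atoms stand in one five-membered ring, in the order C3, N5, N2, C8, C6, and C6 is joined back to C3. Two bonds form to make that ring: C3-C6 joins the carbon end of the chain to the sulfur-bearing carbon, and N2-C8 joins the nitrogen end to the methyl-bearing carbon. The orientation can be read from the product as drawn: the methylthio group sits on C6, whose ring neighbours C3 and C8 each carry a methyl group, and the phenyl group stays on N2, next to C8. No bond breaks and no atom leaves, so every atom of both partners is found in the product. The triple bonds C3-N5 and C6-C8 as drawn both become bonds of the ring. The formal charges on N5 and N2 are gone in the product as drawn, where N5 has two ring neighbours and no substituent.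

No structure was relaxed in a solvent: each number there rests on single points at the gas-phase geometries and is set against the gas phase; energies are electronic, at B3LYP-D3(BJ)/def2-SVP, the barrier counted from the complex of the two partners; 0.5 kcal/mol or less counts as about the same. The calculation finds a barrier of 13.1 kcal/mol in the gas phase. For acetonitrile, the conductor-like model leaves the barrier unchanged to the tenth of a kcal/mol; SMD lowers it by 0.1 kcal/mol: both count as about the same as in the gas phase. For toluene, the conductor-like model leaves the barrier unchanged to the tenth of a kcal/mol; SMD lowers it by 0.1 kcal/mol: both count as about the same as in the gas phase. Acetonitrile and toluene leave the barrier about where the other does, 0.0 kcal/mol apart, both in the conductor-like model. The charges are IAO charges. The labelled atoms are, as drawn, C3, N5 and N2 of the chain and C6 and C8 of the second partner, and at them C3-C6 and N2-C8 form, while C3-N5 and C6-C8, triple bonds on the left, are ring bonds on the right. Signs aside, the labelled atoms bear about as much charge at the transition state as at the reactant end of the path. Of every 100 steps computed alike whose labelled atoms bear about as much charge, signs aside, at the transition state, acetonitrile in the conductor-like model lowers the barrier in 51, leaves it about the same in 33 and raises it in 16: this step is one of the 33 with about the same barrier; in SMD acetonitrile leaves this step's barrier about the same.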